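At the reactant end of the path stand two separate molecules, and the reaction as drawn joins them: `CC(=O)/[CH:7]=[N+:6](\C)[CH2-:3].C/[CH:1]=[CH:8]/OC(F)(F)F>>CC(=O)[C@@H:7]1[N:6](C)[CH2:3][C@@H:8](OC(F)(F)F)[C@@H:1]1C`. Take one of them atom by atom, `CC(=O)/[CH:7]=[N+:6](\C)[CH2-:3]`. C7 carries one hydrogen and an acetyl group, and a double bond joins C7 to N6. N6 bears a methyl group and a formal positive charge, and its remaining neighbour is C3, a methylene end with a formal negative charge. The other molecule, `C/[CH:1]=[CH:8]/OC(F)(F)F`, is built around the double bond C1-C8: C1 bears a methyl group, and C8 bears the oxygen of a trifluoromethoxy group.

The product, `CC(=O)[C@H:7]1[C@@H:1](C)[C@H:8](OC(F)(F)F)[CH2:3][N:6]1C`, holds a five-membered ring with one nitrogen atom. Going round that ring, one meets C7, N6, C3, C8 and C1. Two bonds form, C7-C1 and C3-C8, and C1-C8 and C7-N6 each drop to a single bond. C3-N6 is drawn as a single bond on both sides. C7, C8 and C1 each carry a defined configuration as drawn.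

As drawn, from left to right, this step is a 1,3-dipolar cycloaddition of an azomethine ylide to an alkene.

Its transition state is endo, with methyl as the reference group on the alkene, and has the acetyl carbonyl group s-cis to the C7-N6 double bond. What remains open is where that transition state lies on the path, how high it stands, and how far the two forming bonds have come there.

Unless the sentence names something else, read every energy as electronic energy at B3LYP-D3(BJ)/def2-SVP in the gas phase and every barrier as measured from the complex of the two partners. Bond orders are Wiberg bond orders in the IAO basis and charges are IAO charges. The pairs of atoms to watch are C7 with C1 and C3 with C8. In the calculation, the point at 1% of the stretch of the path in which the bonds change has an electronic energy at B3LYP-D3(BJ)/def2-SVP in the gas phase of 4.4 kcal/mol above the complex of the two partners, with 2.80 Å for C7-C1 (bond order 0.06), 2.71 Å for C3-C8 (0.07).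

Where does the transition state lie? The transition state lies at 40% of the stretch of the path in which the bonds change. How high is the climb to it? The calculation gives a barrier of 9.6 kcal/mol above the complex of the two partners, in electronic energy at B3LYP-D3(BJ)/def2-SVP in the gas phase. That saddle point carries a barrier of 11.3 kcal/mol above the complex of the two partners, in electronic energy at ωB97M-V/def2-TZVP//B3LYP-D3(BJ)/def2-SVP in the gas phase. How far have the forming bonds come at this saddle point? The two forming bonds have made 31% of their change in bond order at the transition state, on average: by that measure (under 40% early, over 60% late) it is early; where it lies on the way, in per cent of the stretch, is another measure.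

The path runs in one stage. Then the atoms of the two new bonds, C7-C1 and C3-C8, are the ones to read again. On the computed path, the point at 75% of the stretch of the path in which the bonds change has an electronic energy at B3LYP-D3(BJ)/def2-SVP in the gas phase of 8.0 kcal/mol below the complex of the two partners, with 2.08 Å for C7-C1 (bond order 0.66), 1.77 Å for C3-C8 (0.84). At 75% of that stretch the path is not yet at its end: the energy there lies 30.4 kcal/mol above the minimum at the product end of the path. Between the two minima the optimised structures show a -38.4 kcal/mol reaction energy between the minima at the two ends of the path, in electronic energy at B3LYP-D3(BJ)/def2-SVP in the gas phase. For steps of this kind the more reliable ωB97M-V/def2-TZVP puts the reaction energy about 9 kcal/mol lower than B3LYP-D3(BJ)/def2-SVP does, which would make it about -47 kcal/mol for this step.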